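Reading the groups off `C[CH2:4][NH:9][CH3:3]>>C[CH-:4][NH+:9]=[CH2:3].[H][H]`: C4 is the methylene carbon of an ethyl group, with a methyl group right next to it, and C3 is itself a methyl carbon; N9 links the two and carries one hydrogen. In this step, as in every member of its class, a hydrogen-hydrogen bond forms, two carbon-hydrogen bonds break and a carbon-nitrogen single bond becomes a double bond; the members are steps that start from one molecule, all from two public data sets and recomputed here. In the steps of one class the same bonds change and the same ones share an atom; the members have at most 7 non-hydrogen atoms. The one starting molecule is ethyl methyl amine, a secondary amine, neutral as drawn. H4 is one of the two hydrogens on C4, and H3 is one of the three on C3, so the hydrogens that leave sit on the two different carbons flanking N9. C4-H4 breaks and C3-H3 breaks, and the new bond H4-H3 forms in the same step, which gives molecular hydrogen, `[H][H]`, as the second product. At the saddle point the reacting atoms C4, H4, H3, C3 and N9 form a ring of five atoms. C3-N9 rises to a double bond. The other product, `[CH2:3]=[NH+:9][CH-:4]C`, is new in three places: C3 is now a methylene end double-bonded to N9, N9 bears a formal positive charge, and C4 bears a formal negative charge beside its methyl group and one hydrogen. The geometries come from B3LYP-D3(BJ)/def2-SVP; the barriers, electronic energies in the gas phase, count from the minimum at the reactant end of the path. Between B3LYP-D3(BJ)/def2-SVP and ωB97M-V/def2-TZVP this step's barrier moves by +7.0 kcal/mol: from 66.2 kcal/mol to 73.2 kcal/mol. The 49 steps of its class computed alike show +8.4 kcal/mol in the median for that change, eight of ten between +6.3 kcal/mol and +10.4 kcal/mol: this step lies inside that span. For a next step computed alike expect the barrier at ωB97M-V/def2-TZVP within 2.1 kcal/mol of its barrier at B3LYP-D3(BJ)/def2-SVP plus the class's median: eight of ten or more of the counted steps lay inside. With nothing added this step's barriers at B3LYP-D3(BJ)/def2-SVP and at ωB97M-V/def2-TZVP lie 7.0 kcal/mol apart; the class's median added gives a sum of 74.6 kcal/mol, 1.4 kcal/mol away: within the allowance. The 49 steps counted include this step.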